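Here is the drawing that the forecaster saw: `CO/C=C/[CH:7]=[CH:2]\[CH:3]=[CH:1]/[CH2:4]C>>CO/C=C/[CH2:7]/[CH:2]=[CH:3]\[CH:1]=[CH:4]\C`. The forecaster pictured at once a cyclic transition state, with H4 bridging the two end carbons of the chain.

As drawn, from left to right, this step is a [1,5]-sigmatropic hydrogen shift.

What do the structures themselves show? C4 is the saturated end of the chain and carries a methyl group and H4. From C4 the chain runs through C1, C3 and C2 to C7. The far end, C7, is joined to a double bond whose other carbon bears the methoxy group. In the reactant, C1-C3 and C2-C7 are drawn double. H4-C4 breaks and H4-C7 forms. C4-C1 rises to a double bond and C3-C2 rises to a double bond, while C1-C3 drops to a single bond and C2-C7 drops to a single bond. In the product, C7 is the saturated carbon, and C4, C1, C3 and C2 make up a diene.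

What should the step cost? The forecaster reasoned that the reactant offered one continuous conjugated system reaching the methoxy end. It reasoned that a tetrahedral C7 would cut the enol ether double bond off from the new diene. The forecaster concluded that this loss of conjugation should make the product less stable and the step uphill. The methyl and methoxy groups were thought to pull the barrier slightly downward, while the uphill character should push it slightly upward. The forecaster concluded with one figure for the barrier that weighed these two pushes.

And what of the transition state? The forecaster pictured H4 roughly midway between C4 and C7. It expected the two partial bonds to be close in length. It reasoned that an uphill step should leave the forming bond to C7 a little shorter than the breaking bond to C4. The forecaster concluded that the transition state would be central.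

Now to the calculation. What follows is electronic energy at ωB97M-V/def2-TZVP on geometries from B3LYP-D3(BJ)/def2-SVP in the gas phase wherever nothing else is named, with each barrier counted from the reactant at its lowest located minimum.

How far apart do the two sides of the step lie? Between them the calculation places a 3.0 kcal/mol reaction energy in electronic energy between the separate, relaxed molecules of the two sides at ωB97M-V/def2-TZVP//B3LYP-D3(BJ)/def2-SVP in the gas phase.

How high is the climb on the way across? The molecule has to pass a 42.9 kcal/mol barrier in electronic energy above the reactant at its lowest located minimum at ωB97M-V/def2-TZVP//B3LYP-D3(BJ)/def2-SVP in the gas phase. The blind forecast of 32.0 kcal/mol for the barrier in electronic energy above the reactant at its lowest located minimum at ωB97M-V/def2-TZVP//B3LYP-D3(BJ)/def2-SVP in the gas phase lies 10.9 kcal/mol under the calculated value.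

Next comes the bond that H4 leaves. The path opens with H4-C4 at 1.10 Å at the reactant end of the path, and then comes H4-C4 at 1.43 Å at the transition state. The forecast of 1.43 Å for H4-C4 is exactly the calculated value and counts as a hit.

What about the bond that H4 joins? The optimised structures have H4-C7 at 1.11 Å at the product end of the path, and then, going back along the path, H4-C7 at 1.47 Å at the transition state. The forecast of 1.39 Å for H4-C7 is 0.08 Å shorter than the calculated value and counts as a hit. H4-C7 at the transition state, 1.47 Å, is longer than H4-C4, 1.43 Å.

Lengths alone leave the electrons out of account, so the next question concerns bond orders and charges. By bond order is meant the Wiberg bond order in the IAO basis, by charge the IAO charge, at B3LYP-D3(BJ)/def2-SVP. The two bonds to the migrating atom appear as H4-C4 with a bond order of 0.46 at the transition state and H4-C7 with a bond order of 0.44. Along the chain, the bonds gaining order appear as C4-C1 with a bond order of 1.38 and C3-C2 with a bond order of 1.51. The bonds giving up order appear as C1-C3 with a bond order of 1.41 and C2-C7 with a bond order of 1.31.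

What happens to the charges on the three atoms at the centre of the shift? The migrating atom goes from a charge of 0.13 e on H4 at the reactant end of the path to a charge of 0.12 e on H4 at the transition state. The carbon it leaves goes from a charge of -0.23 e on C4 at the reactant end of the path to a charge of -0.18 e on C4 at the transition state. The carbon it joins goes from a charge of -0.13 e on C7 at the reactant end of the path to a charge of -0.19 e on C7 at the transition state.

How does the path itself run? The path runs in one stage, and along the path H4-C4 and H4-C7 change together.

Where on that path does the transition state stand? H4-C4 has made 51% of its change in bond order at the transition state. H4-C7 has made 47% of its change in bond order. On average the two forming and breaking bonds stand at 49% of their change in bond order. The blind forecast that the transition state would be central holds: the transition state is central.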